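Start with what the drawings themselves can tell, and claim nothing beyond them. One reaction is `Clc1ccc(/[CH:1]=[S+:3]/[O-:7])cc1.c1coc([C:8]#[CH:9])c1>>Clc1ccc([C@@H:1]2[S:3][O:7][C:8](c3ccco3)=[CH:9]2)cc1`; the other is `Clc1ccc(/[CH:1]=[S+:3]/[O-:7])cc1.FC(F)(F)[C:8]#[CH:9]>>FC(F)(F)[C:8]1=[CH:9][C@H:1](c2ccc(Cl)cc2)[S:3][O:7]1`. Both begin from `[O-:7]/[S+:3]=[CH:1]/c1ccc(Cl)cc1`. There C1 carries a chlorophenyl group and is doubly bonded to S3, S3 bears a formal positive charge, and O7, bonded to S3, bears a formal negative charge. The partner in each case has a triple bond between C8 and C9, with a hydrogen on C9. C8 carries the group that varies: the 2-furyl group in one member, the trifluoromethyl group in the other. Everything else in the two drawings is identical.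

What must happen is also there to read. O7-C8 forms, C1-C9 forms, C1-S3 drops to a single bond, and C8-C9 drops to a double bond. The drawn product holds a ring of five atoms: C1, S3, O7, C8 and C9. The varied group therefore stands directly on an atom that gains a bond, and C9, in the other new bond, lies one bond beyond C8.

The drawings carry no energies, and three questions stay open. Does the change of group touch the barrier at all? What happens at each new bond in each transition state? Does O7-C8, on the atom with the group, give the same answer as C1-C9?

An energy needs its terms stated: what follows is electronic energy at ωB97M-V/def2-TZVP on geometries from B3LYP-D3(BJ)/def2-SVP in the gas phase wherever nothing else is named, with each barrier counted from the separated molecules. Now the barrier itself. Going from the trifluoromethyl member to the 2-furyl member raises the barrier in electronic energy above the separated molecules at ωB97M-V/def2-TZVP//B3LYP-D3(BJ)/def2-SVP in the gas phase by 2.3 kcal/mol, from 17.0 kcal/mol to 19.3 kcal/mol.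

That is one number for a whole step, and it locates nothing. To look inside the transition states a measure is needed: by bond order is meant the Wiberg bond order in the IAO basis, by charge the IAO charge, at B3LYP-D3(BJ)/def2-SVP. Take O7-C8, the new bond on the atom with the group. How far has it come in each member? The share of its change in bond order that O7-C8 has made at the transition state of the trifluoromethyl member, 27%, is larger than that at the transition state of the 2-furyl member, 15%. And C1-C9, at the other end of the old triple bond? The share of its change in bond order that C1-C9 has made at the transition state of the trifluoromethyl member, 31%, is smaller than that at the transition state of the 2-furyl member, 43%.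

Within the 2-furyl member the two new bonds can be set side by side: at the transition state of the 2-furyl member, O7-C8 is less advanced than C1-C9. And where on the path do these structures stand? The transition state is early in both members.

Charge is the next thing to check, on the atoms of the bond that carries the group. What does O7 hold? The charge on O7 at the transition state of the 2-furyl member, -0.74 e, is more negative than that at the transition state of the trifluoromethyl member, -0.67 e. And C8 itself? The charge on C8 at the transition state of the trifluoromethyl member, -0.02 e, is more negative than that at the transition state of the 2-furyl member, 0.02 e. For the atoms of the other new bond, the two members are about the same in the charge on C1 and the charge on C9, all at the transition state.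

Where does the step end? The reaction energy in electronic energy between the separate, relaxed molecules of the two sides at ωB97M-V/def2-TZVP//B3LYP-D3(BJ)/def2-SVP in the gas phase for the 2-furyl member, -54.5 kcal/mol, is higher than that for the trifluoromethyl member, -56.2 kcal/mol.

How far does the gap between the barriers hang on the level of theory? The barrier in electronic energy above the separated molecules at B3LYP-D3(BJ)/def2-SVP in the gas phase for the trifluoromethyl member, 8.3 kcal/mol, is lower than that for the 2-furyl member, 9.5 kcal/mol.

One question remains for this pair. Does the barrier go along with the share of change in C1-C9?

In this pair the lower barrier in electronic energy above the separated molecules at ωB97M-V/def2-TZVP//B3LYP-D3(BJ)/def2-SVP in the gas phase goes with the smaller share of its change in bond order that C1-C9 has made at the transition state.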